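Start with the drawn structures. In `CCN[CH2:9][C:8]#[N:5]` the methylene carbon C9 carries the ethylamino nitrogen on one side and the cyano carbon C8 on the other, and C8 is triply bonded to the terminal nitrogen N5. In `CCN[CH2:9][N+:5]#[C-:8]` the same two-atom unit is turned round: C9 is now attached to N5, which bears a formal positive charge, and C8 sits at the end with a formal negative charge. The ethylamino group stays on C9 throughout and takes no part in the bond changes as drawn.

Reading the two drawings against each other, C9-C8 breaks and C9-N5 forms, in the same step. The triple bond stays drawn as a triple bond on both sides. This is a nitrile turning into its isonitrile within a single molecule, with nothing else coming in.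

What a synthetic chemist wants from a paper is the height of the climb, and a barrier always belongs to some level. How high is it here, and how does the number differ when other levels are applied to the same optimised structures? A word on conventions comes before any energy: unless something else is named, an energy here is an electronic energy at B3LYP-D3(BJ)/def2-SVP in the gas phase, and a barrier is counted from the minimum at the reactant end of the path.

For this migration of the cyano unit across C9, with the saddle point and the minima on both sides kept as optimised at B3LYP-D3(BJ)/def2-SVP, the barrier in electronic energy above the minimum at the reactant end of the path in the gas phase comes to 47.6 kcal/mol at B3LYP-D3(BJ)/def2-SVP, 48.4 kcal/mol at B3LYP/def2-SVP and 47.0 kcal/mol at M06-2X/def2-TZVP.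

Next comes the energy between the two ends. The geometry's own level has a reaction energy in electronic energy between the minima at the two ends of the path at B3LYP-D3(BJ)/def2-SVP in the gas phase that comes to 16.9 kcal/mol. Leaving the dispersion term out yields a reaction energy in electronic energy between the minima at the two ends of the path at B3LYP/def2-SVP//B3LYP-D3(BJ)/def2-SVP in the gas phase that comes to 17.1 kcal/mol. The third level returns a reaction energy in electronic energy between the minima at the two ends of the path at M06-2X/def2-TZVP//B3LYP-D3(BJ)/def2-SVP in the gas phase that comes to 16.9 kcal/mol.

Now the shifts in the barrier, in the same order. As for the dispersion term, at B3LYP-D3(BJ)/def2-SVP, in electronic energy, the D3(BJ) dispersion term moves the barrier, counted from the minimum at the reactant end of the path, by 0.8 kcal/mol, which counts as about the same. As for the third level, set against B3LYP-D3(BJ)/def2-SVP, M06-2X/def2-TZVP//B3LYP-D3(BJ)/def2-SVP moves the barrier, counted from the minimum at the reactant end of the path, by 0.6 kcal/mol, which counts as about the same, both in electronic energy in the gas phase.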